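Question: which bonds change when the nitrile oxide `CC(=O)[C:3]#[N+:1][O-:9]` meets the alkene `[CH2:8]=[CH:2]B(OC)OC`, and what barrier does the calculation give for that step? An acetyl group sits on C3, the carbon end of the nitrile oxide. A boron atom carrying two methoxy groups sits on C2, which also bears one hydrogen, while C8 at the other end of the alkene bears two hydrogens and no other group. The reaction as drawn, with labels on the reacting atoms, is `CC(=O)[C:3]#[N+:1][O-:9].COB(OC)[CH:2]=[CH2:8]>>COB(OC)[C@H:2]1[C:3](C(C)=O)=[N:1][O:9][CH2:8]1`. The step drawn here, read from left to right, is a 1,3-dipolar cycloaddition of a nitrile oxide to an alkene.

In the nitrile oxide the reacting atoms run C3, N1, O9: C3 is triply bonded to N1, N1 carries a formal positive charge, and O9, singly bonded to N1, carries a formal negative charge. In the alkene, C2 and C8 are joined by a double bond. Two bonds form: C3-C2, between the carbon that bears the acetyl group and the carbon that bears boron, and O9-C8, between the oxygen and the unsubstituted end of the alkene. C2-C8 drops to a single bond, and C3-N1 drops from a triple bond to a double bond. The product `COB(OC)[C@@H:2]1[CH2:8][O:9][N:1]=[C:3]1C(C)=O` is drawn with no formal charges. New in it is a five-membered ring, closed by the two new bonds, in which oxygen and nitrogen are neighbours. C3 now bears the acetyl group outside the ring and a double bond to N1; C2 is a stereocentre bearing boron with its two methoxy groups and one hydrogen; C8 is a ring methylene bonded to O9.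

Geometries from B3LYP-D3(BJ)/def2-SVP; on them electronic energies in the gas phase, barriers from the complex of the two partners. Counted from the separated molecules this step's barrier at M06-2X/def2-TZVP is 8.6 kcal/mol: the two first bind to a complex 6.1 kcal/mol below them, and it is from that complex that the climb to the saddle point starts; so the barriers here count from it. This step's barrier is 14.7 kcal/mol at M06-2X/def2-TZVP and 12.7 kcal/mol at ωB97M-V/def2-TZVP: it moves by -2.0 kcal/mol. The class's own record, 1,474 steps computed alike: a median move of -2.7 kcal/mol, eight of ten from -3.3 kcal/mol to -1.8 kcal/mol: this step lies inside that span. What to allow for on a next step of this class computed alike: 0.9 kcal/mol around the barrier at M06-2X/def2-TZVP with the class's median added, as in eight of ten or more of these steps. For this step the sum is 12.0 kcal/mol and the barrier at ωB97M-V/def2-TZVP 12.7 kcal/mol: 0.7 kcal/mol apart, within the allowance; without the median added the miss is 2.0 kcal/mol; this step is one of the 1,474 steps counted.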